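The first thought on seeing `CCCC[S:8]C.C[CH2:2][Br:1]>>CCCC[S@+:8](C)[CH2:2]C.[Br-:1]` would be of sulfur attacking the methylene carbon C2 from the side opposite the bromine, with bromide leaving as the new bond to sulfur forms. As drawn, from left to right, this step is a bimolecular alkylation of a sulfide by an alkyl halide to a sulfonium salt. Partner A is `CCCC[S:8]C`, which bears S8, and partner B is `C[CH2:2][Br:1]`, which bears Br1 and C2. What can be read off the drawing is plain. S8 carries a butyl group and a methyl group, and C2 carries a methyl group and the bromine. Two neutral molecules stand on the left of the arrow. On the right, sulfur bears three carbon groups and a formal positive charge, and bromine stands alone as an anion. S8-C2 forms and C2-Br1 breaks.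

What has to be known to put a figure on the barrier? The forecaster looked at the attacking atom. The forecaster reasoned that sulfur is soft, polarizable and only moderately basic. The forecaster judged that the primary carbon would reach the arrangement for attack easily. The forecaster argued that bromide is a good leaving group. The forecaster concluded that these features would point to one figure for the barrier above the complex.

What, then, of the two lengths at the top of the climb? The forecaster expected the bond to bromine to be stretched beyond its equilibrium length, while the forming bond would still be long. The forecaster reasoned that a sulfur-carbon bond is intrinsically long, so it guessed one and the same value for both bonds. And what of the look of the transition state? The forecaster reasoned that the step creates separated charges, and it concluded that the transition state would be central.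

Each of these claims can now be tested, and the shape of the path comes first. The path has a single stage, and the saddle point carries a single imaginary frequency of 375i cm-1.

Start with the bond being made. The optimised structure has an S8-C2 distance of 2.53 Å at the transition state, and the path ends with an S8-C2 distance of 1.83 Å at the product end of the path. The blind forecast of 2.45 Å for S8-C2 at the transition state came out 0.08 Å too short, which counts as a hit.

Now the bond being broken. The path opens with a C2-Br1 distance of 2.00 Å at the reactant end of the path and reaches a C2-Br1 distance of 2.55 Å at the transition state. The forecast of 2.45 Å for C2-Br1 came out 0.10 Å too short, which counts as a hit.

What does it cost to build that structure? An energy needs a convention, and here the level is ωB97X-D/def2-TZVP//B3LYP-D3(BJ)/ma-def2-SVP (with p functions on hydrogen) in a conductor-like polarizable continuum model of acetonitrile and the energies are given in electronic energy, unless something else is named; a barrier is counted from the complex of the two partners; the geometries were optimised in that medium too. Which partner pays for the deformation? In the calculation, the electronic distortion energy of partner B at B3LYP-D3(BJ)/ma-def2-SVP (with p functions on hydrogen) in a conductor-like polarizable continuum model of acetonitrile, 21.4 kcal/mol, is larger than that of partner A, 0.1 kcal/mol. Against that cost stands an electronic interaction energy of -9.9 kcal/mol between the two distorted partners at the transition state at B3LYP-D3(BJ)/ma-def2-SVP (with p functions on hydrogen) in a conductor-like polarizable continuum model of acetonitrile.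

Which pair of frontier orbitals is the close one? The gap from the HOMO of partner B to the LUMO of partner A at B3LYP-D3(BJ)/ma-def2-SVP (with p functions on hydrogen), 8.1 eV, is larger than the gap from the HOMO of partner A to the LUMO of partner B at B3LYP-D3(BJ)/ma-def2-SVP (with p functions on hydrogen), 5.7 eV.

How high is the saddle point, and does the answer depend on the functional? Keeping the structures of the saddle point and of the minima on both sides as B3LYP-D3(BJ)/ma-def2-SVP (with p functions on hydrogen) gave them, the barrier in electronic energy above the complex of the two partners in a conductor-like polarizable continuum model of acetonitrile is 14.5 kcal/mol at B3LYP-D3(BJ)/ma-def2-SVP (with p functions on hydrogen), 14.3 kcal/mol at B3LYP-D3(BJ)/def2-TZVP, 17.2 kcal/mol at PBE0-D3(BJ)/def2-TZVP, 20.2 kcal/mol at ωB97M-V/def2-TZVP and 20.9 kcal/mol at ωB97X-D/def2-TZVP. The blind forecast of 20.0 kcal/mol for the barrier in electronic energy above the complex of the two partners at ωB97X-D/def2-TZVP//B3LYP-D3(BJ)/ma-def2-SVP (with p functions on hydrogen) in a conductor-like polarizable continuum model of acetonitrile came out 0.9 kcal/mol too low, which counts as a hit.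

Where does the path end? The calculation arrives at a reaction energy of -12.4 kcal/mol in electronic energy between the minima at the two ends of the path at ωB97X-D/def2-TZVP//B3LYP-D3(BJ)/ma-def2-SVP (with p functions on hydrogen) in a conductor-like polarizable continuum model of acetonitrile.

Which way has charge moved by the top of the climb? A definition is needed here as well: the charges are IAO charges and the bond orders are of Wiberg's kind, in the IAO basis, at B3LYP-D3(BJ)/ma-def2-SVP (with p functions on hydrogen). On the sulfur side the path opens with S8 with a charge of 0.02 e at the reactant end of the path and reaches S8 with a charge of 0.25 e at the transition state. On the bromine side it opens with Br1 with a charge of -0.16 e at the reactant end of the path and reaches Br1 with a charge of -0.65 e at the transition state. Counted by whole molecules, partner A has given up 0.30 e of charge at the transition state, and partner B has taken up 0.30 e of charge at the transition state.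

How far have the two bonds come? The saddle point has S8-C2 with a bond order of 0.37 at the transition state and C2-Br1 with a bond order of 0.44. S8-C2 stands at 38% of its change in bond order, and C2-Br1 stands at 54% of its change in bond order. The two forming and breaking bonds have made 46% of their change in bond order on average. As to the look of the saddle point, the blind forecast that the transition state would be central holds: the transition state is central.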